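`[H]/N=C/[O:8][CH:6]1C[CH2:9]1`

Both reactions open the same ring by the same three changes. In each reactant a cyclopropane carbon, C6, carries the hydrogen H6 and the ether oxygen O8, and C9 is a ring methylene joined to C6. On the way to the product C6-C9 breaks, C6-H6 breaks, and C9-H6 forms, and the ring becomes an open chain that ends in a methyl group at C9. As drawn, C6 is left with a formal negative charge and O8 with a formal positive one. The reacting atoms C6, H6 and C9 make up a ring of three atoms at the transition state. The one thing that is changed is the group on O8: an iminomethyl (trans) group in `[H]/N=C/[O:8][CH:6]1C[CH2:9]1>>[H]/N=C/[O+:8]=[C-:6]C[CH3:9]`, a methyl group in `C[O:8][CH:6]1C[CH2:9]1>>C[O+:8]=[C-:6]C[CH3:9]`. O8 forms and breaks no bond as drawn; it is the direct neighbour of C6, the atom that gives up two bonds. How high is the barrier of such a shift, and does the group on O8 move it? Does the change reach the three bonds around H6, or the charges on the reacting atoms? Where does the step end in each case?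

For the energies, energies are given in electronic energy at ωB97M-V/def2-TZVP//B3LYP-D3(BJ)/def2-SVP in the gas phase, unless something else is named, and a barrier is counted from the minimum at the reactant end of the path. At this level of theory, the barrier for the methyl member, 58.4 kcal/mol, and that for the iminomethyl (trans) member, 58.6 kcal/mol, are about the same. Put as a difference, the barrier of the iminomethyl (trans) member and that of the methyl member lie 0.2 kcal/mol apart, which counts as about the same.

Next come the transition states themselves, for which the charges are IAO charges and the bond orders are of Wiberg's kind, in the IAO basis, at B3LYP-D3(BJ)/def2-SVP. C6 is the atom next to the varied group, and its two breaking bonds are looked at to begin with. In the calculation C6-C9 stands at 45% of its change in bond order at the transition state of the iminomethyl (trans) member, and C6-H6 stands at 45% of its change in bond order. The new bond to the methylene carbon is the third to ask about: C9-H6 stands at 42% of its change in bond order. For the other ether the calculation gives that C6-C9 stands at 45% of its change in bond order at the transition state of the methyl member, and C6-H6 stands at 42% of its change in bond order; for the new bond, C9-H6 stands at 40% of its change in bond order. Side by side, at this level the two members are about the same in the share of its change in bond order that C9-H6 has made, the share of its change in bond order that C6-H6 has made, the share of its change in bond order that C6-C9 has made, the charge on C6, the charge on H6 and the charge on C9, all at the transition state. As for the place of the saddle point on the path, the calculation finds that the transition state is central in both members. What remains is the end of the step, the open chain with its charges on C6 and O8, and here the calculation gives that the reaction energy in electronic energy between the minima at the two ends of the path at ωB97M-V/def2-TZVP//B3LYP-D3(BJ)/def2-SVP in the gas phase for the methyl member, 30.1 kcal/mol, is lower than that for the iminomethyl (trans) member, 34.2 kcal/mol.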